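The forecaster could see the structures, the bonds that change, the level and the medium; it could see no number of the calculation. The step as drawn is `COC(=O)[C:8]1=[C:2](C=O)[C@@H:7]2[CH:9]=[CH:11][C@H:6]1[CH2:1][CH2:3]2>>COC(=O)[c:8]1[c:2](C=O)[cH:7][cH:9][cH:11][cH:6]1.[CH2:1]=[CH2:3]`.

As drawn, from left to right, this step is a retro-Diels-Alder loss of an alkene from a bicyclooctadiene to an arene.

The reactant, `COC(=O)[C:8]1=[C:2](C=O)[C@@H:7]2[CH:9]=[CH:11][C@H:6]1[CH2:1][CH2:3]2`, has two bridgehead carbons, C7 and C6, each carrying one hydrogen. C7 is bonded to C2, C9 and C3; C6 is bonded to C8, C11 and C1. Three bridges therefore join the bridgeheads. One runs through C2 and C8, which share a double bond; the aldehyde group sits on C2 and the ester group on C8. Another runs through C9 and C11, which share the second double bond and carry hydrogen alone. The third is made of the two methylene carbons C1 and C3. Neither substituent stands on a bridgehead. In the drawing, C7-C3 and C6-C1 break and C1-C3 rises to a double bond. The bridge leaves as `C=C`, and the carbons C2, C8, C6, C11, C9 and C7 remain as the ring of `COC(=O)c1ccccc1C=O`.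

The forecaster reasoned that the gain of that ring would make the step strongly exothermic. It expected the ester and the aldehyde to take a small amount off the barrier of an unsubstituted parent. Their place away from the bridgeheads was thought to keep that effect small. The forecaster reasoned that C1 and C3 would offer no extra stabilization, since they bore hydrogens alone. The forecaster concluded that the barrier should sit a little under the parent value. The forecaster pictured both breaking bonds as links of one kind between a methylene carbon and a bridgehead. It expected both to stretch to roughly the same distance at the transition state, with C7-C3 very slightly the longer. From the strong driving force the forecaster inferred an early transition state.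

The calculation takes up these questions in turn, with the energy of the step as the opening one. Barriers are counted from the reactant at its lowest located minimum; unless something else is named they are given in electronic energy, in the gas phase, at M06-2X/def2-TZVP//B3LYP-D3(BJ)/def2-SVP. The calculation assigns the step a barrier in electronic energy above the reactant at its lowest located minimum at M06-2X/def2-TZVP//B3LYP-D3(BJ)/def2-SVP in the gas phase that comes to 32.4 kcal/mol. The blind forecast of 30.0 kcal/mol for the barrier in electronic energy above the reactant at its lowest located minimum at M06-2X/def2-TZVP//B3LYP-D3(BJ)/def2-SVP in the gas phase was 2.4 kcal/mol too low. For the two sides of the equation there is a 2.4 kcal/mol reaction energy in electronic energy between the separate, relaxed molecules of the two sides at M06-2X/def2-TZVP//B3LYP-D3(BJ)/def2-SVP in the gas phase. The blind forecast of a strongly exothermic step does not hold at this level: in electronic energy the step is slightly uphill.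

Now the geometry of the bonds that break. The path opens with a C7-C3 distance of 1.57 Å at the reactant end of the path and reaches a C7-C3 distance of 2.10 Å at the transition state. The forecast of 2.22 Å for C7-C3 was 0.12 Å too long, which counts as a hit. The bond at the other bridgehead opens with a C6-C1 distance of 1.57 Å at the reactant end of the path and reaches a C6-C1 distance of 2.12 Å at the transition state. The forecast of 2.20 Å for C6-C1 was 0.08 Å too long, which counts as a hit. C7-C3 at the transition state, 2.10 Å, and C6-C1, 2.12 Å, are about the same.

Bonding at the same point of the path comes next. The bond orders are of Wiberg's kind, in the IAO basis and the charges are IAO charges, at B3LYP-D3(BJ)/def2-SVP. The bond order of C7-C3 at the transition state, 0.46, and that of C6-C1, 0.45, are about the same. The bonds of the bridge and the ring can be read in the same terms. The departing bridge carries a bond order of 1.44 for C1-C3 at the transition state. The drawn double bonds of the ring stand at a bond order of 1.50 for C2-C8 and a bond order of 1.66 for C11-C9. At the bridgehead C7 the ring bonds have a bond order of 1.18 for C7-C2 and a bond order of 1.22 for C7-C9. At C6 the ring bonds have a bond order of 1.19 for C8-C6 and a bond order of 1.21 for C6-C11.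

Charges can be read at both ends of this stretch for the atoms of C7-C3. The bridgehead opens with a charge of -0.12 e on C7 at the reactant end of the path and reaches a charge of -0.10 e on C7 at the transition state. The methylene carbon opens with a charge of -0.23 e on C3 at the reactant end of the path and reaches a charge of -0.27 e on C3 at the transition state.

How far has the step come at the saddle point? The path has a single stage, and along the path C6-C1 and C7-C3 change together. C7-C3 stands at 51% of its change in bond order at the transition state, and C6-C1 stands at 53% of its change in bond order. C6-C1 and C7-C3 are about equally far along at the transition state. On average the two breaking bonds stand at 52% of their change in bond order at the transition state. The blind forecast that the transition state would be early does not hold: the saddle point is central.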